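Which bonds have to be made and broken in `CC[N+:6](=[CH2:9])[C-:2](C#N)[C:1](C(C)C)=[O:4]>>CC[N:6]1[CH2:9][O:4][C:1](C(C)C)=[C:2]1C#N`? C9-O4 forms, and it is the one new bond as drawn; no bond breaks outright. N6-C9 drops to a single bond, C1-O4 drops to a single bond, and C2-C1 rises to a double bond. Read along the atoms, N6, C9, O4, C1 and C2 close into a ring of five, with the ethyl group on N6, the isopropyl group on C1 and the cyano group on C2. The formal charges of the left-hand side, plus on N6 and minus on C2, are gone on the right. The step drawn here, read from left to right, is a ring closure of an acyl azomethine ylide to a 4-oxazoline.

The drawing names atoms and bonds, and it stops there: an energy has to come from the calculation. So what has to be known? To begin with, where does the structure of the saddle point come from? It was optimised, like the minima on both sides, at B3LYP-D3(BJ)/def2-SVP, and every other level in this text is a single point on those structures. How high is the barrier at the level of those structures, and what separates the two ends of the step? What follows is electronic energy at B3LYP-D3(BJ)/def2-SVP in the gas phase, with each barrier counted from the reactant at its lowest located minimum, wherever nothing else is named. For the height, the calculation gives a barrier that comes to 10.0 kcal/mol in electronic energy above the reactant at its lowest located minimum at B3LYP-D3(BJ)/def2-SVP in the gas phase. Between the two ends it finds a reaction energy that comes to -2.7 kcal/mol in electronic energy between the reactant and the product, each at its lowest located minimum at B3LYP-D3(BJ)/def2-SVP in the gas phase.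

Each of these is a number at one level, and a sceptic asks what becomes of it at another. What comes of exchanging the basis set alone? The single points with the second basis set yield a barrier that comes to 8.9 kcal/mol in electronic energy above the reactant at its lowest located minimum at B3LYP-D3(BJ)/6-31G(d)//B3LYP-D3(BJ)/def2-SVP in the gas phase. In electronic energy in the gas phase, the change from B3LYP-D3(BJ)/def2-SVP to B3LYP-D3(BJ)/6-31G(d)//B3LYP-D3(BJ)/def2-SVP lowers the barrier, counted from the reactant at its lowest located minimum, by 1.1 kcal/mol. And the two ends of the step? The same single points return a reaction energy that comes to -4.2 kcal/mol in electronic energy between the reactant and the product, each at its lowest located minimum at B3LYP-D3(BJ)/6-31G(d)//B3LYP-D3(BJ)/def2-SVP in the gas phase.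

A further question stays open: what comes of exchanging functional and basis set at once? The third level brings a barrier that comes to 9.0 kcal/mol in electronic energy above the reactant at its lowest located minimum at ωB97X-D/def2-TZVP//B3LYP-D3(BJ)/def2-SVP in the gas phase. For the two ends of the step, it brings a reaction energy that comes to -7.8 kcal/mol in electronic energy between the reactant and the product, each at its lowest located minimum at ωB97X-D/def2-TZVP//B3LYP-D3(BJ)/def2-SVP in the gas phase.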